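What can be said about a step before any energy is in hand depends on what is in view. A forecaster working on this case would have the drawn structures, the list of bonds that change, the level of theory and the medium, and would have no energy, length or charge from the calculation. The step as drawn is `N=[C:1]=[CH2:8].C=C(C)[C:4](=C)[NH2:9]>>[H]/N=[C:1](/[CH2:8][C:4](=C)C(=C)C)[NH2:9]`. Here partner A is `C=C(C)[C:4](=C)[NH2:9]`, which bears C4 and N9, and partner B is `[CH2:8]=[C:1]=N`, which bears C1 and C8.

In partner A the amino nitrogen N9 is attached to C4, and C4 also carries a methylene end by a double bond and an isopropenyl group. In partner B the central carbon C1 stands between the methylene carbon C8 and a nitrogen, with a double bond to each. The drawing asks for changes at all four labelled atoms. C1-N9 forms, C8-C4 forms and C4-N9 breaks, while C8-C1 drops to a single bond. In the product C1 carries two nitrogens and the chain through C8. C4 keeps its methylene end and its isopropenyl group, now with C8 in the place of N9. The reacting atoms C1, C8, C4 and N9 form a ring of four atoms at the transition state.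

The forecaster reasoned that C1 would be strongly electrophilic and that the lone pair on N9 would be the best nucleophile present. It concluded that C1-N9 should lead at the transition state, clearly engaged yet short of a full single bond. The forecaster expected C4-N9 to be stretched and not yet released, since that bond would be cut at an unsaturated carbon. The forecaster reasoned that the orbital alignment in a ring of four atoms would be awkward and that this would cost energy at the barrier. The forecaster judged that the uneven progress of the three bonds would balance out to a central transition state.

The bond between the nitrogen and the central carbon is the natural place to begin. The optimised structures give C1-N9 at 1.38 Å at the product end of the path and C1-N9 at 1.52 Å at the transition state. The forecast of 1.58 Å for C1-N9 is 0.06 Å longer than the calculated value and counts as a hit. The bond that has to break comes out with C4-N9 at 1.39 Å at the reactant end of the path and C4-N9 at 1.65 Å at the transition state. The forecast of 1.92 Å for C4-N9 is 0.27 Å longer than the calculated value. Within the ring, C1-N9 at the transition state, 1.52 Å, is shorter than C4-N9, 1.65 Å. The carbon-carbon bond that closes the ring appears with C8-C4 at 1.52 Å at the product end of the path and C8-C4 at 1.97 Å at the transition state.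

Lengths are one measure of these changes, and electron counts are another. By bond order is meant the Wiberg bond order in the IAO basis, by charge the IAO charge, at B3LYP-D3(BJ)/def2-SVP. In these terms the calculation shows C1-N9 with a bond order of 0.85 at the transition state, C4-N9 with a bond order of 0.71 and C8-C4 with a bond order of 0.54. The cumulated link inside partner B appears as C8-C1 with a bond order of 1.13. C1-N9 stands at 72% of its change in bond order, while C4-N9 stands at 38% of its change in bond order. C8-C4 stands at 54% of its change in bond order. The three forming and breaking bonds have made 55% of their change in bond order on average, with a synchronicity of 0.84 at the transition state. The blind forecast that the transition state would be central holds: the transition state is central.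

The sequence along the path can now be stated. Along the path the bonds change in one stage, and along the path C1-N9 changes before C4-N9. Likewise, along the path C1-N9 changes before C8-C4. At the transition state, C1-N9 is further along than C4-N9.

The charges add a further line of description. On the migrating nitrogen the path shows a charge of -0.49 e on N9 at the reactant end of the path and then a charge of -0.30 e on N9 at the transition state. Between the two molecules, partner A has given up 0.08 e of charge at the transition state, and partner B has taken up 0.08 e of charge at the transition state. The frontier orbitals belong in the same account, with the HOMO of partner A at -5.6 eV at B3LYP-D3(BJ)/def2-SVP and the LUMO of partner B at -0.2 eV at B3LYP-D3(BJ)/def2-SVP. The gap from the HOMO of partner A to the LUMO of partner B at B3LYP-D3(BJ)/def2-SVP, 5.4 eV, is smaller than the gap from the HOMO of partner B to the LUMO of partner A at B3LYP-D3(BJ)/def2-SVP, 6.3 eV.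

Energies come last in this discussion. Barriers are counted from the separated molecules; unless something else is named they are given in electronic energy, in the gas phase, at M06-2X/def2-TZVP//B3LYP-D3(BJ)/def2-SVP. The cost of bringing each molecule into its transition-state shape can be separated from what the two gain from each other. On the first of these, the electronic distortion energy of partner A at B3LYP-D3(BJ)/def2-SVP in the gas phase, 43.1 kcal/mol, is larger than that of partner B, 41.9 kcal/mol. Once distorted, the two partners meet with an electronic interaction energy of -27.9 kcal/mol between the two distorted partners at the transition state at B3LYP-D3(BJ)/def2-SVP in the gas phase. The 43.1 kcal/mol of electronic energy to distort partner A, the 41.9 kcal/mol of electronic energy to distort partner B and the electronic interaction energy of -27.9 kcal/mol between them add up to the barrier of 57.1 kcal/mol in electronic energy above the separated molecules at B3LYP-D3(BJ)/def2-SVP in the gas phase. The reference figure for the step is a barrier of 60.5 kcal/mol in electronic energy above the separated molecules at M06-2X/def2-TZVP//B3LYP-D3(BJ)/def2-SVP in the gas phase. The blind forecast of 31.0 kcal/mol for the barrier in electronic energy above the separated molecules at M06-2X/def2-TZVP//B3LYP-D3(BJ)/def2-SVP in the gas phase lies 29.5 kcal/mol under the calculated value.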